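`N#CC[N:5]=[N+:8]=[N-:4].C[C:6](C)=[CH2:2]>>C[C:6]1(C)[N:5](CC#N)[N:8]=[N:4][CH2:2]1`

`N#CC[N:5]=[N+:8]=[N-:4].CS(=O)(=O)[C:6](C)=[CH2:2]>>CS(=O)(=O)[C@:6]1(C)[N:5](CC#N)[N:8]=[N:4][CH2:2]1`

As drawn, from left to right, either reaction is a 1,3-dipolar cycloaddition of an azide to an alkene.

Both reactions start from the same azide, a chain of three nitrogen atoms: N5 bears the cyanomethyl group, N8 is the central atom with a formal positive charge, and N4 is the terminal atom with a formal negative charge. Both alkenes also share their reacting pair, a methylene carbon, C2, doubly bonded to C6, which carries no hydrogen. In the methyl member and the methylsulfonyl member alike, two bonds form, N5-C6 and N4-C2, and no bond breaks outright as drawn. C6-C2 drops to a single bond, and N5-N8 drops to a single bond.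

The one group that is changed sits directly on C6, an atom that takes a new bond. In the methyl member, C6 bears two methyl groups. In the methylsulfonyl member, one of these is replaced by a methylsulfonyl group, attached through its sulfur atom. Each product is a five-membered ring running through C6, N5, N8, N4 and C2, with a double bond between N8 and N4 and the cyanomethyl group on N5. Neither product carries a formal charge. In the methylsulfonyl member's product, C6 holds four different substituents and is drawn in one configuration.

For either member a barrier is the height above the separated molecules; which barrier is the lower is said only for gaps over 1.0 kcal/mol; the numbers compared are electronic energies at B3LYP-D3(BJ)/def2-SVP; the geometries come from the gas phase for both media.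

The barriers in the gas phase are 12.2 kcal/mol for the methyl member and 5.7 kcal/mol for the methylsulfonyl member; the gap is 6.5 kcal/mol, and the lower barrier is the methylsulfonyl member's.

For the methyl member the barrier in a conductor-like polarizable continuum model of toluene is 12.9 kcal/mol, for the methylsulfonyl member it is 7.6 kcal/mol; the methylsulfonyl member's is the lower by 5.3 kcal/mol.

The barriers move by +0.7 kcal/mol for the methyl member and by +1.9 kcal/mol for the methylsulfonyl member between the gas phase and the conductor-like model of toluene; taken as the methylsulfonyl member's barrier less the methyl member's, the gap is -6.5 kcal/mol in the gas phase and -5.3 kcal/mol in the conductor-like model of toluene, a move of 1.2 kcal/mol.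

With 490 pairs of 505 reactions of this class counted, a barrier's move has a median size of 0.8 kcal/mol, a gap's move one of 0.3 kcal/mol, and eight of ten gaps move by no more than 0.6 kcal/mol; where the gap is called in the gas phase, in 278 pairs, the order holds in the conductor-like model of toluene in 253, turns in none and is too close to call in 25; this pair is among those counted.

As for a further pair of this class, take the gap in the gas phase as the estimate of the gap in the conductor-like model of toluene, usually to within 0.6 kcal/mol; against a gap's 0.3 kcal/mol, a barrier's own median move is 0.8 kcal/mol: twice as much or more; what is counted is what the change of medium does to a pair's gap, not the error of the continuum model.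

For this pair the gap's move is 1.2 kcal/mol: beyond the 0.6 kcal/mol that covers eight cases of ten; the methylsulfonyl member has the lower barrier in the gas phase and in the conductor-like model of toluene alike: the order holds.

How often such an estimate holds was counted on some computed cases of the class; for further cases it may hold less often.

B3LYP-D3(BJ)/def2-SVP puts the gas-phase barriers too low: on the same geometries ωB97M-V/def2-TZVP gives 18.9 kcal/mol for the methyl member and 14.5 kcal/mol for the methylsulfonyl member.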